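`CO[C@H:4]1[C:6](=O)[CH:9]=[C:7]1c1ccc(C)cc1`

On C4 sit a methoxy group and one hydrogen, and on C7 sits a para-tolyl group. C6 carries the carbonyl oxygen, and C9 carries one hydrogen and no other substituent. The reactant, `CO[C@H:4]1[C:6](=O)[CH:9]=[C:7]1c1ccc(C)cc1`, is a four-membered ring of carbon atoms with one carbonyl group and one double bond in the ring. Read around the ring, C4 is bonded to C6 and to C7, C6 is bonded to C9, and C9 is joined back to C7 through the double bond. The carbonyl carbon thus has the methoxy-bearing carbon on one side and C9 on the other, and the aryl-bearing carbon C7 is the other ring neighbour of C4. As drawn, C4 is the one stereogenic centre of the reactant.

In this step, C6-C4 breaks and the ring opens. C7-C4 rises to a double bond, C9-C7 drops to a single bond, and C6-C9 rises to a double bond. The product, `CO/[CH:4]=[C:7](/c1ccc(C)cc1)[CH:9]=[C:6]=O`, is an open chain of the same four carbons, running C4, C7, C9, C6 and ending in the carbonyl oxygen. The methoxy group and the hydrogen remain on C4, which is now the far end of the chain. The para-tolyl group remains on C7, and C9 keeps its hydrogen between C7 and C6. The stereogenic centre at C4 is gone in the product, and the double bond between C4 and C7 is stereogenic: as drawn, the methoxy group lies across it from the para-tolyl group and on the same side as the C9 arm. At the other end of the chain, C6 carries two double bonds, one to C9 and one to its oxygen.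

As drawn, this reaction is an electrocyclic ring opening of a cyclobutenone to a vinylketene; a card of that class is counted over 59 such reactions that we have computed ourselves, each with a path that joins its two ends; all of them are computed here along the path that forms the new stereogenic double bond in the (E) form, and have an aryl or hetaryl group as their varied group. At ωB97M-V/def2-TZVP//B3LYP-D3(BJ)/def2-SVP in the gas phase, all energies are electronic; a barrier counts from the minimum at the reactant end of the path. From 24.1 kcal/mol to 37.2 kcal/mol run the middle eight tenths of the card's barriers; the median of all is 29.2 kcal/mol. The card's test on itself: each member is left out in turn and given the median of the others; the mean absolute error is 4.5 kcal/mol, and 20% of the estimates lie within two kcal/mol. Made without this reaction, the estimate is 29.1 kcal/mol. Its calculated barrier is 37.5 kcal/mol. Against the card's middle eight tenths this barrier lies over the span's upper end. The estimate is 8.4 kcal/mol too low; this miss is larger than the card's mean error, 4.5 kcal/mol. At the saddle point, C6-C4: between 2.11 Å and 2.17 Å in eight of ten of the card's reactions, 2.13 Å by the card's estimate, 2.12 Å in the calculation. As judged by how far its bonds have changed, the saddle point is central.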